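I start with the ring of atoms in which the bonds change, and I write the step down: `[CH:2]#[N+:6][O-:1].COc1ccc(/[N:9]=[CH:7]/C)cc1>>COc1ccc([N:9]2[CH:2]=[N:6][O:1][C@@H:7]2C)cc1`. At the saddle point the reacting atoms form a ring of five atoms: C2, N6, O1, C7 and N9.

I read the left side. C2 carries one hydrogen and is triply bonded to N6. N6 has a positive formal charge and bears O1, which has a negative one. In the other molecule, N9 is doubly bonded to C7. N9 carries the benzene ring with its methoxy group, and C7 carries a methyl group.

Now the right side. C2-N9 is a new bond. O1-C7 is a new bond. C2-N6 drops to a double bond. N9-C7 drops to a single bond. As drawn, from left to right, this step is a 1,3-dipolar cycloaddition of a nitrile oxide to an imine.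

That much I can read off the drawing. The energies I cannot. How high does the saddle point stand above the two molecules? How far does that number differ from level to level? What is the reaction energy at each level?

The saddle point and the minima on both sides were optimised at B3LYP-D3(BJ)/def2-SVP, in the gas phase. Every other level here is a single point on those geometries. Unless something else is named, barriers are counted from the separated molecules and given in electronic energy, in the gas phase, at B3LYP-D3(BJ)/def2-SVP.

I begin with the geometry's own level. The calculation gives a barrier of 7.7 kcal/mol at B3LYP-D3(BJ)/def2-SVP in the gas phase, in electronic energy, above the separated molecules. Now the other levels, one name after another. My next entry is a barrier of 12.6 kcal/mol at B3LYP/6-31G(d)//B3LYP-D3(BJ)/def2-SVP in the gas phase, in electronic energy, above the separated molecules. Then I write down a barrier of 10.1 kcal/mol at B3LYP-D3(BJ)/def2-TZVP//B3LYP-D3(BJ)/def2-SVP in the gas phase, in electronic energy, above the separated molecules. I move to another name and find a barrier of 9.9 kcal/mol at M06-2X/6-31G(d)//B3LYP-D3(BJ)/def2-SVP in the gas phase, in electronic energy, above the separated molecules. The last entry for the saddle point is a barrier of 11.4 kcal/mol at ωB97X-D/6-311+G(d,p)//B3LYP-D3(BJ)/def2-SVP in the gas phase, in electronic energy, above the separated molecules.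

Now the other end of the step: the product against the reactants. I keep the same order, with the geometry's own level at the head. I start from a reaction energy of -40.2 kcal/mol at B3LYP-D3(BJ)/def2-SVP in the gas phase, in electronic energy, between the separate, relaxed molecules of the two sides. Next in line stands a reaction energy of -36.7 kcal/mol at B3LYP/6-31G(d)//B3LYP-D3(BJ)/def2-SVP in the gas phase, in electronic energy, between the separate, relaxed molecules of the two sides. Then comes a reaction energy of -35.5 kcal/mol at B3LYP-D3(BJ)/def2-TZVP//B3LYP-D3(BJ)/def2-SVP in the gas phase, in electronic energy, between the separate, relaxed molecules of the two sides. After that I note a reaction energy of -48.1 kcal/mol at M06-2X/6-31G(d)//B3LYP-D3(BJ)/def2-SVP in the gas phase, in electronic energy, between the separate, relaxed molecules of the two sides. The list closes with a reaction energy of -41.9 kcal/mol at ωB97X-D/6-311+G(d,p)//B3LYP-D3(BJ)/def2-SVP in the gas phase, in electronic energy, between the separate, relaxed molecules of the two sides.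

Back to the barrier. I set each level against the geometry's own, in the same order. Set against B3LYP-D3(BJ)/def2-SVP, B3LYP/6-31G(d)//B3LYP-D3(BJ)/def2-SVP raises the barrier, counted from the separated molecules, by 4.9 kcal/mol; both barriers are in electronic energy in the gas phase. I write that down and take the next name. Set against B3LYP-D3(BJ)/def2-SVP, B3LYP-D3(BJ)/def2-TZVP//B3LYP-D3(BJ)/def2-SVP raises the barrier, counted from the separated molecules, by 2.4 kcal/mol; both barriers are in electronic energy in the gas phase. On to the third. Set against B3LYP-D3(BJ)/def2-SVP, M06-2X/6-31G(d)//B3LYP-D3(BJ)/def2-SVP raises the barrier, counted from the separated molecules, by 2.2 kcal/mol; both barriers are in electronic energy in the gas phase. One name remains. Set against B3LYP-D3(BJ)/def2-SVP, ωB97X-D/6-311+G(d,p)//B3LYP-D3(BJ)/def2-SVP raises the barrier, counted from the separated molecules, by 3.7 kcal/mol; both barriers are in electronic energy in the gas phase.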